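`CO[C@@H](CCc1ccccc1)C[C:2](c1ccccc1)=[O:4].[IrH+:5]<-1<-2<-3<-4<-5(<-[c]6(C)[c]5([c-]2(C)[c]4(C)[c]36C)C)[N:6](CC[NH2:3]1)S(=O)(C)=O`

I start with what stays put. Ir5 keeps its carbon ring and its chelate. C2 keeps its phenyl ring and its chain, and the methoxy group stays on that chain. Here is the step: `CO[C@@H](CCc1ccccc1)C[C:2](c1ccccc1)=[O:4].[IrH+:5]<-1<-2<-3<-4<-5(<-[c]6(C)[c]5([c-]2(C)[c]4(C)[c]36C)C)[N:6](CC[NH2:3]1)S(=O)(C)=O>>CO[C@@H](CCc1ccccc1)C[C@H:2](c1ccccc1)[OH:4].[Ir+:5]<-1<-2<-3<-45(<-[c]6(C)[c]1(C)[c]2(C)[c]3(C)[c-]64C)[NH:3]CC[N:6]5S(=O)(=O)C`. I read the drawing first. Arrows mark ligand atoms that lend electrons to the metal, and arrows from neighbouring carbons stand for one side-on hold. Behind the geometries and energies stands the neural network potential OrbMol v2. The ligands of Ir5 at the start include pentamethylcyclopentadienyl and a mesylated ethylenediamine. The whole is neutral, as the charges drawn on the metal and on its ring cancel. This is a single step of the cycle, from a complex taken as formed. The two drawn molecules form a single complex at the start and at the end. I take the hydrogens next. As drawn, the step is a transfer of two hydrogens, one from iridium and one from nitrogen, to a carbonyl group. By the drawing, C2-H5 and O4-H3 form while Ir5-H5 and N3-H3 break.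

The forecaster saw the structures, the type of step, the method and a remark on the start, and no number. The forecaster took the hydride H5 as electron-rich, because the methylated ring donated strongly to the metal, and the proton H3 as acidified by its place on the metal-bound chelate. It judged that the mesyl group on N6 pulled electron density away, which weakened hydride donation a little but helped the metal accept the lone pair of N3 afterwards. It pictured the start as a hydrogen-bonded complex, with H3 reaching toward O4 and C2 poised near H5. The forecaster judged the transfer concerted but asynchronous: the hydride went to C2 first, and H3 lagged and then shifted to O4 almost without cost, as the growing alkoxide was very basic. It reasoned that in the gas phase nothing carried the split charge, yet the pre-organised ring of atoms kept the barrier modest, and that the lost conjugation between carbonyl and phenyl ring added a little. It took the product for an amido complex held up by donation from nitrogen to the metal, probably with the alcohol still attached through a hydrogen bond to N3, and it called the step mildly uphill for the strong iridium-hydride bond and the lost conjugation. It expected a somewhat late saddle point from a mildly uphill step, with C2-H5 still well stretched and Ir5-H5 only a little extended.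

Now the calculation. OrbMol v2 approximates ωB97M-V/def2-TZVPD, and a small network trained at this level on similar steps corrected the electronic energies. Zero-point energy is left out of the electronic energies, and a hydrogen moves in this step. The scale is gas-phase electronic energy, from the first minimum. The step takes a climb of 21.4 kcal/mol to the saddle point. The barrier starts from one arrangement and conformer of the partners, and a lower one may exist. The guess of 9.0 kcal/mol for the barrier came out 12.4 kcal/mol too low. Counted from the start, the final form is 2.5 kcal/mol higher. The forecast of 3.5 kcal/mol for the end minus the start lay 1.0 kcal/mol too high. The final form faces a barrier that comes to 18.9 kcal/mol for the way back.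

I turn to the metal side. Ir5-H5 is 1.60 Å at the outset and 1.92 Å at the top. On Ir5-H5 at the saddle point the forecaster gave 1.72 Å, which is 0.20 Å too short. Then the carbon side. C2-H5 is 1.23 Å at the top and 1.09 Å at the finish. The guess of 1.55 Å for C2-H5 at the saddle lay 0.32 Å too long. At the transition state the hydride lies nearer to carbon than to the metal but still bridges both, and the proton is on the move. I follow the proton now. N3-H3 is 1.02 Å at the outset and 1.13 Å at the top. At the finish O4-H3 is 0.98 Å. The saddle-point length of O4-H3 is left out, as the method fixes it less well. Last comes the frame around the moving hydrogens. At the outset O4-C2 is 1.22 Å, at the top 1.32 Å, at the finish 1.42 Å. At the outset Ir5-N3 is 2.14 Å, at the top 2.10 Å, at the finish 1.98 Å. Ir5-N6 is 2.13 Å at the outset, 2.08 Å at the top and 2.01 Å at the finish. At the top the angle N3-H3-O4 comes to 164°.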